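Student: What has to happen in `O=[C:4]=[CH2:3].C=[CH:5][C:6](=O)C#N>>C=[CH:5][C:4](=O)[CH2:3][C:6](=O)C#N`, and how high is the barrier of this step?

Tutor: Two bonds have to be made: C3-C6 forms and C4-C5 forms. One has to be broken: C6-C5 breaks. And C3-C4 drops to a single bond. By its class are meant the steps of two public data sets, computed anew, that share its pattern of bonds formed, broken and changed in order between the same elements.

Now take the two molecules one at a time. The one on the left of the plus sign is ketene, three heavy atoms in a row. C3 is a methylene end bearing two hydrogens and double-bonded to C4. C4 bears no hydrogen; its other double bond goes to an oxygen. The partner is acryloyl cyanide. Its C6 is a carbonyl carbon, and it bears a doubly bound oxygen, a cyano group and C5. C5 is the inner carbon of a vinyl group: it bears one hydrogen and is double-bonded to a terminal methylene carbon. No atom on either side of the arrow carries a formal charge. On the left, C3 has no bond to C6, and C4 has none to C5.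

All four labelled carbons belong to the change. At the saddle point the reacting atoms form a ring of four atoms, which runs C3, C4, C5, C6 and back to C3. The product is an open chain with two new carbon-carbon bonds: the vinyl group now stands on C4, which bears its oxygen as a carbonyl group, and C3, with its two hydrogens, links C4 to C6, which still bears its oxygen and its cyano group.

Barriers from the separated molecules, in electronic energy, in the gas phase, on geometries optimised at B3LYP-D3(BJ)/def2-SVP. From B3LYP/def2-SVP to B3LYP-D3(BJ)/def2-SVP this step's barrier goes from 55.2 kcal/mol to 50.0 kcal/mol: by -5.2 kcal/mol. The class's own record, 189 steps computed alike: a median move of -7.1 kcal/mol, eight of ten from -8.6 kcal/mol to -5.6 kcal/mol: this step lies over the upper end of that span. For a next step of this class computed alike: add the class's median to the barrier at B3LYP/def2-SVP and allow for 1.5 kcal/mol: in eight of ten or more of these steps the sum lay that near the barrier at B3LYP-D3(BJ)/def2-SVP. For this step the sum is 48.1 kcal/mol and the barrier at B3LYP-D3(BJ)/def2-SVP 50.0 kcal/mol: 1.9 kcal/mol apart, outside the allowance; with nothing added the two barriers lie 5.2 kcal/mol apart; this step is one of the 189 steps counted.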